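The 3-fluorophenyl member: `[CH2:5]=[O+:1][O-:6].Fc1cccc([CH:3]=[CH2:2])c1>>Fc1cccc([C@H:3]2[O:6][O:1][CH2:5][CH2:2]2)c1`. The dimethylcarbamoyl member: `[CH2:5]=[O+:1][O-:6].CN(C)C(=O)[CH:3]=[CH2:2]>>CN(C)C(=O)[C@H:3]1[O:6][O:1][CH2:5][CH2:2]1`. The pair shown is made of two reactions of a single class: each time, from left to right as drawn, a 1,3-dipolar cycloaddition of a carbonyl oxide to an alkene.

The same carbonyl oxide stands on the left-hand side of both members: the methylene carbon C5, the middle oxygen O1 with a formal positive charge, and the terminal oxygen O6 with a formal negative charge. Beside it stands an alkene with the terminal methylene carbon C2 and the substituted carbon C3. The right-hand side of each member is one neutral molecule containing a five-membered ring of three carbon atoms and two adjacent oxygen atoms. That ring runs through C3, O6, O1, C5 and C2. Two bonds are new on the right-hand side: C5-C2 forms and O6-C3 forms. C5-O1 drops to a single bond, C2-C3 drops to a single bond, and the formal charges on O1 and O6 are gone. The one group that is changed is the substituent on C3: a 3-fluorophenyl group in the 3-fluorophenyl member, a dimethylcarbamoyl group in the dimethylcarbamoyl member. On the left-hand side it sits on an alkene carbon, on the right-hand side on the ring carbon bonded to O6 and C2, and thus on each side directly on an atom whose bonds change. In the 3-fluorophenyl member, an aromatic ring carbon is bonded to C3 and the fluorine is meta to that carbon. In the dimethylcarbamoyl member, the carbonyl carbon is bonded to C3 and carries the nitrogen with its two methyl groups.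

For both members the reaction energy is taken between the separate, relaxed molecules of the two sides, right-hand side less left-hand side; the reaction energies compared are electronic ones, from the single level B3LYP-D3(BJ)/def2-SVP; the same structures, those optimised in the gas phase, are used in both media; reaction energies are ranked with their signs, the more negative being the lower, and not ranked at 1.0 kcal/mol or less apart. The 3-fluorophenyl member has a reaction energy of -65.9 kcal/mol in the gas phase, the dimethylcarbamoyl member one of -68.8 kcal/mol; the two differ by 2.9 kcal/mol, with the dimethylcarbamoyl member the lower. In a conductor-like polarizable continuum model of toluene, -63.5 kcal/mol is computed as the reaction energy of the 3-fluorophenyl member, -65.7 kcal/mol as that of the dimethylcarbamoyl member: the dimethylcarbamoyl member is lower in reaction energy by 2.2 kcal/mol. Subtracting the 3-fluorophenyl member's reaction energy from the dimethylcarbamoyl member's gives the energy of a formal exchange: the dimethylcarbamoyl member's reaction forwards, the 3-fluorophenyl member's backwards. The 3-fluorophenyl member's reaction energy shifts by +2.4 kcal/mol between the gas phase and the conductor-like model of toluene; the dimethylcarbamoyl member's shifts by +3.1 kcal/mol; the difference was -2.9 kcal/mol and becomes -2.2 kcal/mol: a change of 0.7 kcal/mol. From 175 reactions of this class 196 pairs were formed and counted: by size, reaction energies shift by 2.3 kcal/mol in the median and differences change by 0.3 kcal/mol; eight in ten differences change by no more than 0.6 kcal/mol; 136 pairs can be ranked in the gas phase, and in the conductor-like model of toluene the ranking is unchanged in 130, reversed in none and lost, as too close, in 6; this pair was itself counted for the class. Looking ahead to the next pair of this class, take the difference as it stands in the gas phase and use that value in the conductor-like model of toluene: eight pairs out of ten stay within 0.6 kcal/mol; the ranking is kept in 130 of 136 ranked pairs; one reaction energy alone shifts by 2.3 kcal/mol in the median, at least double the 0.3 kcal/mol of a difference; what is measured is the change of medium, not the error of the continuum model. For this pair the rule is off by 0.7 kcal/mol, a miss outside the 0.6 kcal/mol that covers eight pairs in ten; and the dimethylcarbamoyl member keeps the lower reaction energy from the gas phase to the conductor-like model of toluene.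

How often such an estimate holds was counted on some computed cases of the class; for further cases it may hold less often.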